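I start with the drawing: `COc1cs[c:8]([N:3]=[N+:6]=[N-:7])[n:5]1>>COc1cs[c:8]2[n:3][n:6][n:7][n:5]12`. The azide group stands on C8. C8 lies between the ring sulfur and the ring nitrogen N5. N3 is the azide nitrogen bonded to C8, N6 is the central azide nitrogen and N7 is the terminal one. The methoxy group stands on the ring carbon bonded to N5. The remaining ring carbon carries a hydrogen and joins the sulfur.

Now the right side. N5-N7 forms, and that is the one new bond as drawn. The left side has a plus charge on N6 and a minus charge on N7. The right side draws both atoms neutral. The product holds two five-membered rings that share an edge. Both sides hold the same atoms, so nothing leaves.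

As drawn, from left to right, this step is an azide-tetrazole ring closure.

I have the step. Three questions are open. How high is the barrier? What is the reaction energy? How far do these numbers differ from level to level?

I need a convention before any energy: the level is B3LYP-D3(BJ)/def2-SVP in the gas phase and the energies are given in electronic energy, unless something else is named; a barrier is counted from the reactant at its lowest located minimum. The saddle point and the minima on both sides were optimised at B3LYP-D3(BJ)/def2-SVP. Every other level I take up is a single point on those structures.

I begin at the level of the geometries. The calculation finds a 25.9 kcal/mol barrier in electronic energy above the reactant at its lowest located minimum at B3LYP-D3(BJ)/def2-SVP in the gas phase. For the two sides, I note a reaction energy of 10.0 kcal/mol in electronic energy between the separate, relaxed molecules of the two sides at B3LYP-D3(BJ)/def2-SVP in the gas phase.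

Now I turn to the next level. What does it give for the barrier? I get a 26.9 kcal/mol barrier in electronic energy above the reactant at its lowest located minimum at B3LYP/def2-SVP//B3LYP-D3(BJ)/def2-SVP in the gas phase. For the two sides, I write down a reaction energy of 11.1 kcal/mol in electronic energy between the separate, relaxed molecules of the two sides at B3LYP/def2-SVP//B3LYP-D3(BJ)/def2-SVP in the gas phase. Set against B3LYP-D3(BJ)/def2-SVP, B3LYP/def2-SVP//B3LYP-D3(BJ)/def2-SVP raises the barrier, counted from the reactant at its lowest located minimum, by 1.1 kcal/mol, both in electronic energy in the gas phase.

Next come two levels that share one functional and differ in basis set. Here I get a 24.7 kcal/mol barrier in electronic energy above the reactant at its lowest located minimum at M06-2X/6-31G(d)//B3LYP-D3(BJ)/def2-SVP in the gas phase. Its partner for the two sides is a reaction energy of 2.8 kcal/mol in electronic energy between the separate, relaxed molecules of the two sides at M06-2X/6-31G(d)//B3LYP-D3(BJ)/def2-SVP in the gas phase. Set against B3LYP-D3(BJ)/def2-SVP, M06-2X/6-31G(d)//B3LYP-D3(BJ)/def2-SVP lowers the barrier, counted from the reactant at its lowest located minimum, by 1.1 kcal/mol, both in electronic energy in the gas phase.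

What happens with the other basis set? The calculation returns a 26.4 kcal/mol barrier in electronic energy above the reactant at its lowest located minimum at M06-2X/6-311+G(d,p)//B3LYP-D3(BJ)/def2-SVP in the gas phase. I pair that with a reaction energy of 5.6 kcal/mol in electronic energy between the separate, relaxed molecules of the two sides at M06-2X/6-311+G(d,p)//B3LYP-D3(BJ)/def2-SVP in the gas phase. Set against B3LYP-D3(BJ)/def2-SVP, M06-2X/6-311+G(d,p)//B3LYP-D3(BJ)/def2-SVP moves the barrier, counted from the reactant at its lowest located minimum, by 0.5 kcal/mol, which counts as about the same, both in electronic energy in the gas phase.

Two levels remain. I take the first of them now. The step has a 24.6 kcal/mol barrier in electronic energy above the reactant at its lowest located minimum at PBE0-D3(BJ)/def2-TZVP//B3LYP-D3(BJ)/def2-SVP in the gas phase. Between the two sides I note a reaction energy of 4.4 kcal/mol in electronic energy between the separate, relaxed molecules of the two sides at PBE0-D3(BJ)/def2-TZVP//B3LYP-D3(BJ)/def2-SVP in the gas phase. Set against B3LYP-D3(BJ)/def2-SVP, PBE0-D3(BJ)/def2-TZVP//B3LYP-D3(BJ)/def2-SVP lowers the barrier, counted from the reactant at its lowest located minimum, by 1.2 kcal/mol, both in electronic energy in the gas phase.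

I end with the last one. What stands there? I find a 25.1 kcal/mol barrier in electronic energy above the reactant at its lowest located minimum at ωB97X-D/6-311+G(d,p)//B3LYP-D3(BJ)/def2-SVP in the gas phase. Beside it I place a reaction energy of 4.6 kcal/mol in electronic energy between the separate, relaxed molecules of the two sides at ωB97X-D/6-311+G(d,p)//B3LYP-D3(BJ)/def2-SVP in the gas phase. Set against B3LYP-D3(BJ)/def2-SVP, ωB97X-D/6-311+G(d,p)//B3LYP-D3(BJ)/def2-SVP moves the barrier, counted from the reactant at its lowest located minimum, by 0.8 kcal/mol, which counts as about the same, both in electronic energy in the gas phase.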